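How high is the barrier when the fluorophenyl ring leaves boron for palladium? Start with the drawing: `[Pd+:3]([c:6]1c(c(cc(C(C)C)c1)OC)N(CC)c1nc(cc(n1)C)C)(<-[P:2](C)(C)c1ccccc1)<-[OH:4][B-:5](O)(O)[c:1]1ccc(F)cc1>>[Pd:3]([c:1]1ccc(F)cc1)(<-[P:2](C)(C)c1ccccc1)(<-[OH:4][B:5](O)O)[c:6]1c(N(c2nc(cc(n2)C)C)CC)c(OC)cc(C(C)C)c1`

The step is an aryl transfer from boron to palladium (a transmetalation). On Pd3 sit an aryl ring through C6, P2 and O4, and Pd3 bears a positive charge. That aryl ring carries a methoxy group, an isopropyl group and, ortho to C6, an amino group with an ethyl arm and a dimethylpyrimidinyl arm. P2 belongs to dimethylphenylphosphine. On B5, which bears a negative charge, sit three hydroxy groups, one of them O4, and the para-fluorophenyl ring. At the start C1 is bound to B5 and already reaches the fourth site on Pd3. Geometries and energies come from a neural network potential named OrbMol v2.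

With the drawing alone in hand, a forecaster read the step as a shift of electron density within the four-membered ring of Pd3, O4, B5 and C1, with no distant approach to make. The forecaster judged the electron-rich borate and the cationic metal a willing pair, and took the para fluorine to change little. The costs seemed to lie in ring strain and in placing C1 opposite the strongly donating phosphine, while the ortho amino group added some crowding for which the small phosphine left room. The forecaster settled on a modest barrier. A charge-separated start turning into a neutral diaryl palladium that held neutral boric acid, with a strong Pd3-C1 bond formed, promised a large gas-phase driving force, even with the boric acid held weakly opposite the donating C6 aryl. Such an exothermic step pointed, in the forecaster's view, to an early saddle, with Pd3-C1 somewhat beyond its final length and C1-B5 moderately stretched.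

Now the calculation. Numbers mean gas-phase electronic energy, counted from the first minimum, save where noted. The step takes a climb of 8.3 kcal/mol in electronic energy to the saddle point, alongside a free energy barrier of 7.3 kcal/mol at 298 K (Grimme's treatment of low modes). The barrier rests on one initial conformer. The guess for the barrier in electronic energy, 10.0 kcal/mol, was 1.7 kcal/mol too high. The step ends 12.0 kcal/mol below its start in electronic energy, and the free energy of the step at 298 K comes to -12.9 kcal/mol. The guess for end minus start in electronic energy, -18.0 kcal/mol, turned out 6.0 kcal/mol too low. The final form faces a return barrier of 20.3 kcal/mol in electronic energy.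

The geometry comes next. The bond Pd3-C1 is completed, and C1-B5 is lost. Pd3-C1 reads 2.13 Å at the top of the barrier, against 2.38 Å in the starting form and 2.04 Å in the final form. For the forming bond at the saddle point the forecast stood at 2.25 Å, 0.12 Å too long. In the starting form C1-B5 is 1.64 Å, at the top of the barrier 1.99 Å. The guess for the breaking bond at the transition state, 1.90 Å, ended up 0.09 Å too short. At the top of the barrier the four atoms on Pd3 pair off, C1 across from P2 and O4 across from C6. Pd3-P2 goes from 2.25 Å in the starting form to 2.30 Å at the top of the barrier and to 2.35 Å in the final form. B5-O4 is 1.49 Å at the top of the barrier, against 1.56 Å in the starting form and 1.39 Å in the final form. The sum of the three oxygen-boron-oxygen angles at B5 moves from 328° through 342° at the top of the barrier to 360°. In the starting form the angle Pd3-C1-B5 is 85°, at the top of the barrier 77°. Only this step of the coupling was computed, starting from the bound boronate. Pd3-C6 stays at 1.98 Å throughout. The potential stands in for ωB97M-V in def2-TZVPD.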